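What sits on the reacting atoms as drawn? The step is drawn as `Fc1cccc([C:5]#[N+:9][O-:7])c1.C[C:3]#[C:4]CO>>C[c:3]1[o:7][n:9][c:5](-c2cccc(F)c2)[c:4]1CO`.

The step drawn here, read from left to right, is a 1,3-dipolar cycloaddition of a nitrile oxide to an alkyne.

What does the first molecule bring? In `Fc1cccc([C:5]#[N+:9][O-:7])c1`, the carbon C5 carries a phenyl ring with a fluorine atom at a meta position, and a triple bond joins C5 to N9. N9 bears a formal positive charge and is bonded to O7, which bears a formal negative charge.

And the second molecule? `C[C:3]#[C:4]CO` is a chain of four carbons. A triple bond joins C3 and C4, C3 carries a methyl group, and C4 carries a hydroxymethyl group.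

Which atoms become bonded? C5-C4 forms, between the carbon bearing the aryl ring and the carbon bearing the hydroxymethyl group. O7-C3 forms, between the oxygen and the carbon bearing the methyl group.

What becomes of the triple bonds? C5-N9 is drawn triple on the left and double on the right. C4-C3 is likewise drawn triple on the left and double on the right.

What is the product? `C[c:3]1[o:7][n:9][c:5](-c2cccc(F)c2)[c:4]1CO` is an isoxazole, a five-membered ring in which O7 and N9 are bonded to each other and C4 stands between C3 and C5. N9 and O7 carry no formal charge in it.

Nothing was optimised in a solvent model: the gas-phase geometries are kept, and the energy in such a model is computed on them as they are; the barriers told here are electronic energies, all at B3LYP-D3(BJ)/def2-SVP; each barrier stands above the separated molecules.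

This step's barrier stands at 11.3 kcal/mol in the gas phase and at 12.1 kcal/mol in a conductor-like polarizable continuum model of toluene; the shift with the change of medium is +0.8 kcal/mol.

With 285 steps of this class counted, the same change of medium shifts the barrier by +1.1 kcal/mol in the median, and by +0.6 kcal/mol to +1.6 kcal/mol in eight of ten; this step is one of the counted; it lies within that span.

Where a further step of this class comes in, the estimate of the barrier in the conductor-like model of toluene is the value in the gas phase plus 1.1 kcal/mol; the margin on that is 0.5 kcal/mol, the farthest that the span runs from its median; no error of a continuum model is in that margin, only the spread of the shift.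

Carried out on this step, the rule gives 11.3 kcal/mol plus 1.1 kcal/mol, that is 12.4 kcal/mol, while the conductor-like model of toluene gives 12.1 kcal/mol, a distance of 0.3 kcal/mol, inside the margin; with nothing added the gap would be 0.8 kcal/mol.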